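`N#Cc1ccc(/[N:4]=[CH:8]/[C:6](C(F)(F)F)=[N+:7]=[N-:1])cc1`

The reactant end of the path holds an open chain of five atoms: N4, C8, C6, N7 and N1. The reaction as drawn is `N#Cc1ccc(/[N:4]=[CH:8]/[C:6](C(F)(F)F)=[N+:7]=[N-:1])cc1>>N#Cc1ccc(-[n:4]2[cH:8][c:6](C(F)(F)F)[n:7][n:1]2)cc1`. The step drawn here, read from left to right, is a ring closure of an alpha-diazoimine to a 1,2,3-triazole. N4 is the imine nitrogen and carries the aryl ring with the cyano group in the para position. C8 bears one hydrogen and is double-bonded to N4. C6 is the diazo carbon, bonded to C8, and carries the trifluoromethyl group. N7 bears the formal positive charge, and N1, at the end of the chain, bears the formal negative charge. In the drawn reactant, N4 and N1 are unbonded. The one new bond is N4-N1, and it closes the ring. The product carries a five-membered ring with three nitrogen atoms and two carbon atoms, and it has no formal charges. The trifluoromethyl group stays on C6 on both sides of the arrow, and C8 keeps its hydrogen. In a Kekulé drawing of the product, N4-C8 and C6-N7 drop to single bonds and C8-C6 gains double-bond character. N7-N1 belongs to the diazo unit in the reactant and to the ring in the product.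

Energies are given in electronic energy at B3LYP-D3(BJ)/def2-SVP in the gas phase and a barrier is counted from the minimum at the reactant end of the path, unless something else is named. By bond order is meant the Wiberg bond order in the IAO basis, by charge the IAO charge. The bond to look at along the path is N4-N1. Once 1% of the stretch of the path in which the bonds change lies behind, the electronic energy at B3LYP-D3(BJ)/def2-SVP in the gas phase has come to 5.0 kcal/mol above the minimum at the reactant end of the path; N4-N1 measures 2.65 Å (bond order 0.12). The path runs in one stage.

Where does the transition state lie? 30% of the stretch of the path in which the bonds change lies before the transition state. How high does it stand? In the calculation the climb comes to a 6.3 kcal/mol barrier in electronic energy above the minimum at the reactant end of the path at B3LYP-D3(BJ)/def2-SVP in the gas phase. The same geometry yields an 8.9 kcal/mol barrier in electronic energy above the minimum at the reactant end of the path at ωB97M-V/def2-TZVP//B3LYP-D3(BJ)/def2-SVP in the gas phase. How far has the bond change come at this saddle point? Judged by how far the bond change has come at the transition state, 20% (under 40% early, over 60% late), the transition state is early; the per cent of the stretch says where it lies on the way, which is another measure. Where on the stretch does N4-N1 reach the midpoint of its change? N4-N1 has made half of its change by 64% of the stretch of the path in which the bonds change.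

The new ring bond, N4-N1, is the one to read once more. Once 99% of the stretch of the path in which the bonds change lies behind, the electronic energy at B3LYP-D3(BJ)/def2-SVP in the gas phase has come to 10.8 kcal/mol below the minimum at the reactant end of the path; N4-N1 measures 1.44 Å (bond order 1.13). The path goes on beyond the point at 99% of that stretch: the energy there is still 7.2 kcal/mol above the minimum at the product end of the path. For the whole step the calculation gives a -18.0 kcal/mol reaction energy in electronic energy between the minima at the two ends of the path at B3LYP-D3(BJ)/def2-SVP in the gas phase.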